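The step as drawn is `O[CH:4]=[O:9].C[C:3](N)=[CH2:5]>>C[C@:3]1(N)[O:9][C@@H:4](O)[CH2:5]1`, and the groups at the reacting atoms can be read straight off it: C4 bears a hydroxyl group and a hydrogen, C3 bears an amino group and a methyl group, and C5 is a methylene end. Sorted by what happens to the bonds, this step stands with steps that start from two molecules, from a public data set, recomputed at one level, in which likewise a carbon-carbon bond forms, a carbon-oxygen bond forms, a carbon-carbon double bond becomes a single bond and a carbon-oxygen double bond becomes a single bond. In the steps of one class the same bonds change and the same ones share an atom; the members have at most 10 non-hydrogen atoms.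

What are the two molecules? The acid `[O:9]=[CH:4]O` is formic acid. C4 is its carbonyl carbon and O9 its carbonyl oxygen. The enamine `[CH2:5]=[C:3](C)N` carries its double bond between C3, the carbon with the amino group, and the methylene carbon C5.

Which atoms join? Two bonds form, and each links one molecule to the other. C5-C4 is the new carbon-carbon bond, from the methylene end of the enamine to the carbonyl carbon of the acid. C3-O9 is the new carbon-oxygen bond, from the carbon with the amino group to the carbonyl oxygen. C3-C5 drops to a single bond, and C4-O9 drops to a single bond.

What is new in the product? The structure `C[C@@:3]1(N)[CH2:5][C@H:4](O)[O:9]1` is an oxetane. C3 now bears the methyl group, the amino group, O9 and C5, and C4 bears the hydroxyl group, a hydrogen, O9 and C5.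

Measured from the separated molecules, the two barriers share one level, B3LYP-D3(BJ)/def2-SVP in the gas phase, which also gave geometries and harmonic frequencies; in this class two molecules meet at the saddle point. Vibrations keep half a quantum each even at absolute zero: the zero-point energy; its change on the way to the saddle point goes into the barrier. This step's barrier is 32.0 kcal/mol in electronic energy and 33.4 kcal/mol with zero-point energy: a correction of +1.4 kcal/mol. Over 181 counted steps of the class: a median correction of +1.0 kcal/mol, +0.1 kcal/mol to +2.0 kcal/mol for four in five; this step's correction lies inside that range. Adding 1.0 kcal/mol to the electronic barrier of each of these steps gave the one with zero-point energy to within 1.0 kcal/mol in at least four cases in five: the margin to keep. Here: 32.0 kcal/mol plus 1.0 kcal/mol makes 33.0 kcal/mol, against 33.4 kcal/mol computed: 0.4 kcal/mol apart, inside the margin.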